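In `C[C-:6](C)[N+:3]#[CH:8].CN(C)[C:4]#[N:1]>>CN(C)[C:4]1=[N:1][C:6](C)(C)[N:3]=[CH:8]1`, which bonds change, and what does the path from one side of the arrow to the other look like?

Begin with the bonds that have to be made: C8-C4 and C6-N1. As drawn, no bond has to be broken outright. Now read the left-hand partner atom by atom. C6 carries two methyl groups and the formal negative charge, and it is bonded to N3, which carries the formal positive charge. Beyond N3 stands C8, the carbon that bears a hydrogen. That makes a chain of three atoms, C6, N3 and C8, with C6 at one end and C8 at the other. The right-hand partner has two atoms to offer: C4, which carries the dimethylamino group, and N1, joined to C4 by a triple bond. So C8 has to reach C4, and C6 has to reach N1; each end of the chain meets one atom of the cyano group. The molecule drawn on the right has a ring of five atoms. In that ring C4-N1 is drawn as a double bond, N3-C8 has likewise dropped from a triple to a double bond, the two methyl groups still sit on C6, and the dimethylamino group still sits on C4.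

As drawn, from left to right, this step is a 1,3-dipolar cycloaddition of a nitrile ylide to a cyano group. Along the path the bonds change in one stage.

Two questions go along with us as we walk from the reactant end toward the product end: where does the transition state lie, and how high is the climb to it? Before any number, the ground rules. The setting, unless another is named: electronic energy, B3LYP-D3(BJ)/def2-SVP, the gas phase, with a barrier measured from the complex of the two partners. The bond orders are of Wiberg's kind, in the IAO basis.

Keep your eye on two pairs of atoms, C8 with C4 and C6 with N1. Once 1% of the stretch of the path in which the bonds change lies behind, the electronic energy at B3LYP-D3(BJ)/def2-SVP in the gas phase has come to 7.5 kcal/mol above the complex of the two partners; C8-C4 measures 2.69 Å (bond order 0.06), C6-N1 measures 2.51 Å (0.04).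

Where does the transition state lie? The transition state is reached at 33% of the stretch of the path in which the bonds change. Back to the same two pairs of atoms, C8 with C4 and C6 with N1: once 33% of the stretch of the path in which the bonds change lies behind, the electronic energy at B3LYP-D3(BJ)/def2-SVP in the gas phase has come to 14.6 kcal/mol above the complex of the two partners; C8-C4 measures 2.27 Å (bond order 0.29), C6-N1 measures 2.25 Å (0.23).

How high is the climb? It comes out as a 14.6 kcal/mol barrier above the complex of the two partners, in electronic energy at B3LYP-D3(BJ)/def2-SVP in the gas phase, and beside it stands a 13.8 kcal/mol barrier above the complex of the two partners, in electronic energy at ωB97M-V/def2-TZVP//B3LYP-D3(BJ)/def2-SVP in the gas phase.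

And is this transition state early or late? At the transition state the two forming bonds stand, on average, at 25% of their change in bond order; under 40% counts as early and over 60% as late, so it is early; the per cent of the stretch measures something else, the place on the way.

From the point at 33% of the stretch of the path in which the bonds change, the energy has 74.0 kcal/mol yet to fall to the minimum at the product end of the path. Last comes a reaction energy of -59.4 kcal/mol between the minima at the two ends of the path, in electronic energy at B3LYP-D3(BJ)/def2-SVP in the gas phase.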